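The step to read, with its reacting atoms labelled, is this one: `CC[C@@:1]1(c2cccc([N+](=O)[O-])c2)[CH2:5][C:8](=O)[O:2]1>>CC[C:1](c1cccc([N+](=O)[O-])c1)=[O:2].O=[C:8]=[CH2:5]`.

The step drawn here, read from left to right, is a [2+2] cycloreversion of a beta-lactone to a ketene and a carbonyl compound.

Which groups sit on the reacting atoms of the reactant `CC[C@@:1]1(c2cccc([N+](=O)[O-])c2)[CH2:5][C:8](=O)[O:2]1`? C1 carries an ethyl group and a phenyl ring with a nitro group in the meta position, and it is a stereocentre as drawn. C5 is a methylene carbon, bonded to C1 and to C8. C8 is the carbonyl carbon of the lactone: it has a double bond to an unlabelled oxygen and a single bond to the ring oxygen O2.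

How large is the ring? The lactone ring has four atoms, three of them carbon and one oxygen.

Which bonds are gone on the product side? Two ring bonds break, C1-C5 and O2-C8, and these two bonds share no atom.

Which bonds are new? The product side joins no pair of atoms that stood apart in the reactant. The change lies in the two other ring bonds, each drawn single on the left and double on the right: C5-C8 rises to a double bond, and C1-O2 rises to a double bond.

What is each product? C1 and O2 make up the carbonyl group of the ketone `CCC(=O)c1cccc([N+](=O)[O-])c1`, which has no stereocentre as drawn. C5 and C8 make up the ketene `[CH2:5]=[C:8]=O`: C5 is its methylene end, and C8 bears the oxygen that was the carbonyl oxygen of the lactone.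

Throughout this class one molecule becomes two; both reaction energies are differences between the separate, relaxed molecules of the two sides, product side less reactant side; everything here is at B3LYP-D3(BJ)/def2-SVP in the gas phase, the geometries and harmonic frequencies too. This step has an electronic reaction energy of 26.0 kcal/mol; with zero-point energy it stands at 21.1 kcal/mol: a correction of -4.9 kcal/mol. Zero-point energy is what vibrations hold even at absolute zero; two molecules made from one have fewer vibrations together than the one had. For the 8,144 computed steps of whatever class in which one molecule becomes two, the largest with 24 non-hydrogen atoms, around a median of -3.8 kcal/mol, four in five of the corrections lie from -5.0 kcal/mol to -2.4 kcal/mol; a step of an unknown class can go by this: take 3.8 kcal/mol off its electronic reaction energy, give or take 1.4 kcal/mol. In this class by itself 167 steps are counted: a median correction of -5.1 kcal/mol, with four in five from -5.8 kcal/mol to -4.6 kcal/mol; this step's own correction lies inside that range. On a further step of the class the estimate of the reaction energy with zero-point energy is its electronic reaction energy less 5.1 kcal/mol, give or take 0.7 kcal/mol, that range's farthest reach from its median; a margin here is on the correction alone, not on the reaction energy's own accuracy. The coarser rule, worked on this step, gives 22.2 kcal/mol where the calculation has 21.1 kcal/mol: 1.1 kcal/mol apart, inside the coarser rule's margin of 1.4 kcal/mol. By the class's median, 26.0 kcal/mol less 5.1 kcal/mol, the estimate for this step is 20.9 kcal/mol: a gap of 0.2 kcal/mol to the computed 21.1 kcal/mol, inside the class's margin of 0.7 kcal/mol; here the class's rule comes nearer.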